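I read the drawing before any energy: `O=C1NC(=O)C(n2ccc3c2ccc[n:5]3)=C1c1c[nH]c2ccccc12.[CH3:3][Br:8]>>O=C1NC(=O)C(n2ccc3c2ccc[n+:5]3[CH3:3])=C1c1c[nH]c2ccccc12.[Br-:8]`. The substrate has a fused pair of rings, one six-membered and one five-membered, and the nitrogen of the five-membered ring carries a further five-membered ring with two carbonyl groups. N5 stands in the six-membered ring, between a fusion carbon and a ring carbon bearing hydrogen, and carries no group of its own on the left-hand side. C3 carries three hydrogens and Br8. On the right-hand side N5 carries C3 and a positive formal charge, and Br8 is bromide. N5-C3 forms and C3-Br8 breaks. In kind, the step is a halide displacement at carbon by a pyridine-type ring nitrogen.

How high is the barrier of this step? What becomes of that height when the kind of energy changes, and when the count begins somewhere else? For a plain answer, the scale is gas-phase electronic energy, from the isolated molecules, if nothing else is said. Behind both energies and geometries stands OrbMol v2, which is a neural network potential. On that footing the step has a barrier that comes to 24.9 kcal/mol above the separate molecules, in electronic energy. The barrier comes from one starting conformer.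

Now the kind of energy. The treatment of low modes after Grimme gives each vibration an entropy between that of a harmonic oscillator and that of a free rotor, closer to the rotor the softer the vibration, while zero-point energy and enthalpy stay harmonic. Free energy (298 K, 1 atm, low modes after Grimme) instead of electronic energy raises the barrier measured from the isolated molecules by 12.3 kcal/mol. The step then shows a barrier that comes to 37.2 kcal/mol above the isolated molecules, in free energy.

From where is the barrier counted? Two zeros are on offer for the substrate and the bromomethane: the separated molecules, used so far, and the two partners held as one pair. The second zero gives the step a barrier that comes to 30.2 kcal/mol above the complex of both partners, in electronic energy. The electronic barrier is 5.3 kcal/mol higher from the complex of the two partners than from the isolated molecules. For the free energy, the same pair gives a barrier that comes to 31.5 kcal/mol above the complex of the two partners, in free energy. The potential imitates ωB97M-V with def2-TZVPD.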